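As drawn, the dipole `[CH2-:6][N+:1]#[C:2]c1ccc(OC)cc1` carries a para-methoxyphenyl group on C2, which is joined to the positively charged N1; on the other side of N1 sits the unsubstituted methylene carbon C6 with its formal negative charge. The alkyne `[CH:3]#[C:7]SC` bears a methylthio group on C7 and only a hydrogen on C3. In the product `COc1ccc([C:2]2=[N:1][CH2:6][C:7](SC)=[CH:3]2)cc1` a five-membered ring has closed. C2-C3 forms and C6-C7 forms, and the aryl group ends on the imine carbon while the methylthio group ends on the ring carbon next to the methylene group.

The forecaster reasoned that a charge-separated dipole of this kind would react with a triple bond over a low barrier. It thought that the aryl group would steady the dipole by conjugation and so temper its reactivity. The forecaster judged that a sulfur-substituted alkyne should be a less than ideal partner for a dipole that attacks through C6, and it concluded that the barrier should be low without vanishing. For the reaction energy, the forecaster argued that trading a triple bond and a high-lying dipole for two new single bonds and a conjugated cyclic imine should release a great deal of energy.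

A convention is needed before any value is quoted: barriers are counted from the separated molecules; unless something else is named they are given in electronic energy, in the gas phase, at ωB97M-V/def2-TZVP//B3LYP-D3(BJ)/def2-SVP. For this saddle point the calculation gives a barrier in electronic energy above the separated molecules at ωB97M-V/def2-TZVP//B3LYP-D3(BJ)/def2-SVP in the gas phase that comes to 5.2 kcal/mol. The blind forecast of 9.0 kcal/mol for the barrier in electronic energy above the separated molecules at ωB97M-V/def2-TZVP//B3LYP-D3(BJ)/def2-SVP in the gas phase was 3.8 kcal/mol too high. On the energy of the whole step: the blind forecast of -68.0 kcal/mol for the reaction energy in electronic energy between the separate, relaxed molecules of the two sides at ωB97M-V/def2-TZVP//B3LYP-D3(BJ)/def2-SVP in the gas phase was 30.9 kcal/mol too high.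

The same saddle point can be quoted from another starting point. The two partners form a complex on the way in, and the computed climb from there is a barrier in electronic energy above the complex of the two partners at ωB97M-V/def2-TZVP//B3LYP-D3(BJ)/def2-SVP in the gas phase that comes to 7.8 kcal/mol.

The level of theory is the second variable. In the single-point comparison, with the saddle point and the minima on both sides kept as optimised at B3LYP-D3(BJ)/def2-SVP, the barrier in electronic energy above the separated molecules in the gas phase comes to 2.0 kcal/mol at B3LYP-D3(BJ)/def2-SVP, 3.5 kcal/mol at B3LYP-D3(BJ)/def2-TZVP, 1.0 kcal/mol at PBE0-D3(BJ)/def2-SVP, 6.3 kcal/mol at ωB97X-D/def2-TZVP and 5.2 kcal/mol at ωB97M-V/def2-TZVP. Against the level of the geometry itself, in electronic energy in the gas phase, the change from B3LYP-D3(BJ)/def2-SVP to B3LYP-D3(BJ)/def2-TZVP//B3LYP-D3(BJ)/def2-SVP raises the barrier, counted from the separated molecules, by 1.5 kcal/mol. For the range-separated functional, in electronic energy in the gas phase, the change from B3LYP-D3(BJ)/def2-SVP to ωB97X-D/def2-TZVP//B3LYP-D3(BJ)/def2-SVP raises the barrier, counted from the separated molecules, by 4.3 kcal/mol.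

The medium comes last. For the polar continuum, going from the gas phase to the SMD (solvation model based on density) continuum model of acetonitrile at B3LYP-D3(BJ)/def2-SVP, in electronic energy, moves the barrier, counted from the separated molecules, by 0.7 kcal/mol, which counts as about the same. With the aromatic solvent treated in the same way, going from the gas phase to the SMD (solvation model based on density) continuum model of toluene at B3LYP-D3(BJ)/def2-SVP, in electronic energy, moves the barrier, counted from the separated molecules, by 0.6 kcal/mol, which counts as about the same.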